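Two new bonds have to be made in `Fc1cccc([C:5]#[N+:3][O-:4])c1.CO[C:1]#[C:2]C>>CO[c:1]1[c:5](-c2cccc(F)c2)[n:3][o:4][c:2]1C`: C5-C1 joins the nitrile carbon of the dipole to the alkyne carbon that bears the methoxy group, and O4-C2 joins the oxygen of the dipole to the alkyne carbon that bears the methyl group. Neither of the two triple bonds on the left, C5-N3 and C1-C2, comes apart entirely: each pair of atoms stays joined in the product, and both bonds lie inside the new ring. That ring has five atoms, in the sequence C1, C5, N3, O4, C2. The fluorophenyl group stays on C5, the methoxy group on C1 and the methyl group on C2. The step drawn here, read from left to right, is a 1,3-dipolar cycloaddition of a nitrile oxide to an alkyne.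

The saddle point of this step and the minima on both sides were optimised at B3LYP-D3(BJ)/def2-SVP in gas phase, and at that saddle point the reacting atoms form a ring of five atoms. Every other level here is a single point on those same structures. How high is the barrier at each level, how much energy separates the two sides, and how large is each shift against the level of the geometry? The level is B3LYP-D3(BJ)/def2-SVP in the gas phase, the energies are given in electronic energy and a barrier is counted from the separated molecules, unless something else is named.

The optimised structures themselves yield an 11.3 kcal/mol barrier above the separated molecules, in electronic energy at B3LYP-D3(BJ)/def2-SVP in the gas phase. The first single point changes the basis set alone and comes to a 9.6 kcal/mol barrier above the separated molecules, in electronic energy at B3LYP-D3(BJ)/6-31G(d)//B3LYP-D3(BJ)/def2-SVP in the gas phase. A second change of basis set brings a 14.4 kcal/mol barrier above the separated molecules, in electronic energy at B3LYP-D3(BJ)/def2-TZVP//B3LYP-D3(BJ)/def2-SVP in the gas phase. The last single point takes another functional, on the basis set of the first single point, and comes to a 15.1 kcal/mol barrier above the separated molecules, in electronic energy at M06-2X/6-31G(d)//B3LYP-D3(BJ)/def2-SVP in the gas phase.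

Now the two ends of the path. The optimised structures yield a reaction energy of -85.2 kcal/mol between the separate, relaxed molecules of the two sides, in electronic energy at B3LYP-D3(BJ)/def2-SVP in the gas phase. The first single point comes to a reaction energy of -89.4 kcal/mol between the separate, relaxed molecules of the two sides, in electronic energy at B3LYP-D3(BJ)/6-31G(d)//B3LYP-D3(BJ)/def2-SVP in the gas phase. The second brings a reaction energy of -79.2 kcal/mol between the separate, relaxed molecules of the two sides, in electronic energy at B3LYP-D3(BJ)/def2-TZVP//B3LYP-D3(BJ)/def2-SVP in the gas phase. The last one comes to a reaction energy of -92.7 kcal/mol between the separate, relaxed molecules of the two sides, in electronic energy at M06-2X/6-31G(d)//B3LYP-D3(BJ)/def2-SVP in the gas phase.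

What remains is the size and direction of each shift in the barrier, taken in the same sequence. For the first single point, set against B3LYP-D3(BJ)/def2-SVP, B3LYP-D3(BJ)/6-31G(d)//B3LYP-D3(BJ)/def2-SVP lowers the barrier, counted from the separated molecules, by 1.7 kcal/mol; both barriers are in electronic energy in the gas phase. For the second, set against B3LYP-D3(BJ)/def2-SVP, B3LYP-D3(BJ)/def2-TZVP//B3LYP-D3(BJ)/def2-SVP raises the barrier, counted from the separated molecules, by 3.1 kcal/mol; both barriers are in electronic energy in the gas phase. For the last, set against B3LYP-D3(BJ)/def2-SVP, M06-2X/6-31G(d)//B3LYP-D3(BJ)/def2-SVP raises the barrier, counted from the separated molecules, by 3.8 kcal/mol; both barriers are in electronic energy in the gas phase.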